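`C=C[N:1]=[N+:6]=[N-:8].Fc1cccc([C:7]#[CH:4])c1>>C=C[n:1]1[n:6][n:8][c:7](-c2cccc(F)c2)[cH:4]1`

`C=C[N:1]=[N+:6]=[N-:8].c1coc([C:7]#[CH:4])n1>>C=C[n:1]1[n:6][n:8][c:7](-c2ncco2)[cH:4]1`

The two reactions shown share their class: either one, taken from left to right as drawn, is a 1,3-dipolar cycloaddition of an azide to an alkyne.

The one change between the two reactions is the group on C7: the 3-fluorophenyl member carries a benzene ring with fluorine at the meta position, and the oxazol-2-yl member carries a five-membered oxazole ring, attached through the carbon between its oxygen and nitrogen. On the left-hand side of each reaction stand two molecules. One is vinyl azide, the same in both members, with the vinyl group on N1 of the chain N1, N6, N8. The other is a terminal alkyne, with hydrogen on C4 and the varied group on C7. On the right-hand side stands one molecule, a triazole whose ring runs N1, N6, N8, C7, C4. Two bonds are new in both members: N1-C4 and N8-C7. No link between two atoms is gone. C4-C7, a triple bond on the left, is a ring bond on the right, and so is N6-N8, drawn double on the left. On both sides the varied group sits directly on C7, an atom whose bonds change. The fluorine of the 3-fluorophenyl member lies four bonds from C7; the ring oxygen and nitrogen of the oxazol-2-yl member lie two bonds from it.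

A reaction energy is, for both members, the difference between the separate, relaxed molecules of the two sides, left-hand side subtracted from right-hand side; reaction energies are ranked with their signs, the more negative being the lower, and not ranked at 1.0 kcal/mol or less apart; only the kind of energy changes; level and medium stay B3LYP-D3(BJ)/def2-SVP and the gas phase; structures are not part of the comparison: reactants and products are those of B3LYP-D3(BJ)/def2-SVP, and so are the harmonic frequencies; in the zero-point-corrected energy each molecule's electronic energy is raised by the zero-point energy of its harmonic vibrations.

The 3-fluorophenyl member has a reaction energy of -73.2 kcal/mol in electronic energy, the oxazol-2-yl member one of -74.9 kcal/mol: the oxazol-2-yl member is lower in reaction energy by 1.7 kcal/mol.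

Taken in the zero-point-corrected energy, the reaction energy is -68.6 kcal/mol in the 3-fluorophenyl member's case and -70.3 kcal/mol in the oxazol-2-yl member's; the two differ by 1.7 kcal/mol, with the oxazol-2-yl member the lower.

Subtracting the 3-fluorophenyl member's reaction energy from the oxazol-2-yl member's gives the energy of a formal exchange: the oxazol-2-yl member's reaction forwards, the 3-fluorophenyl member's backwards.

Between electronic energy and the zero-point-corrected energy the shifts in reaction energy are +4.6 kcal/mol for the 3-fluorophenyl member, +4.6 kcal/mol for the oxazol-2-yl member; the difference is -1.7 kcal/mol both times: unchanged to the tenth.

Within the class (420 counted pairs from 327 reactions), by size, reaction energies shift by 5.0 kcal/mol in the median and differences change by 0.1 kcal/mol; eight in ten differences change by no more than 0.3 kcal/mol; ranking is possible in electronic energy for 264 pairs: in the zero-point-corrected energy the ranking comes out the same in 255, opposite in none, too close to call in 9; this pair is part of that count.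

On a further pair from this class, take the difference in the zero-point-corrected energy to be its value in electronic energy: within 0.3 kcal/mol of that value eight times out of ten; the ranking is kept in 255 of 264 ranked pairs; the 0.1 kcal/mol of a difference compares with 5.0 kcal/mol for a reaction energy on its own: at least double; what is measured is the change of the kind of energy, not the error of the harmonic treatment.

The rule holds exactly here: the difference is the same to the tenth at both settings; the ranking is the same both times: the oxazol-2-yl member lies lower in electronic energy and in the zero-point-corrected energy.

How often such an estimate holds was counted on some computed cases of the class; for further cases it may hold less often.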